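Exam question: follow the step `C[C:4]1=[C:10](Br)[C@@H:1]2[O:11][C:7](=O)[C@@:9]1(Cl)[CH:5]=[CH:8]2>>O=[C:7]=[O:11].C[c:4]1[c:9](Cl)[cH:5][cH:8][cH:1][c:10]1Br` along its path, from the bonds that change to the transition state and the reaction energy.

Answer. Two bonds have to break, C9-C7 and C1-O11, and the drawing has nothing to make between atoms that start apart. Both of them hold the bridge of C7 and O11 to the rest of the molecule. The step drawn here, read from left to right, is a retro-Diels-Alder loss of carbon dioxide from the bicyclic adduct of a 2-pyrone and an alkyne.

Read the reactant `C[C:4]1=[C:10](Br)[C@@H:1]2[O:11][C:7](=O)[C@@:9]1(Cl)[CH:5]=[CH:8]2` atom by atom. C7 carries the carbonyl oxygen and is joined to O11 and to C9. O11 is joined in turn to C1, so the bridge spans C9 and C1. C9 bears the chlorine and is joined to C4 and C5. C4 bears the methyl group and is drawn double to C10, which bears the bromine. C5 is drawn double to C8. C1 carries a hydrogen and closes the carbon ring through C10 and C8.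

The products are `O=[C:7]=[O:11]` and `C[c:4]1[c:9](Cl)[cH:5][cH:8][cH:1][c:10]1Br`. The first holds C7, O11 and the carbonyl oxygen. In it, O11-C7 rises to a double bond. The second is a benzene ring with C1, C10, C4, C9, C5 and C8 as its ring atoms. In that ring the methyl group on C4 stands between the chlorine on C9 and the bromine on C10.

The energies and bond orders come in here. Barriers are counted from the minimum at the reactant end of the path; unless something else is named they are given in electronic energy, in the gas phase, at B3LYP-D3(BJ)/def2-SVP. By bond order is meant the Wiberg bond order in the IAO basis. Along the path the bonds change in one stage.

The two bonds to look at are C9-C7 and C1-O11: 1% into the stretch of the path in which the bonds change, the electronic energy at B3LYP-D3(BJ)/def2-SVP in the gas phase stands at 3.3 kcal/mol above the minimum at the reactant end of the path; C9-C7 is 1.60 Å long (bond order 0.84), C1-O11 is 1.55 Å long (0.83).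

How high is the barrier to breaking them? The calculation gives a 14.6 kcal/mol barrier in electronic energy above the minimum at the reactant end of the path at B3LYP-D3(BJ)/def2-SVP in the gas phase. Beside it stands a 19.2 kcal/mol barrier in electronic energy above the minimum at the reactant end of the path at ωB97M-V/def2-TZVP//B3LYP-D3(BJ)/def2-SVP in the gas phase.

Where does the transition state lie on the way? The transition state comes at 36% of the stretch of the path in which the bonds change. How far have the bond changes come there? Judged by how far the bond changes have come at the transition state, 41% on average (under 40% early, over 60% late), the transition state is central; the per cent of the stretch says where it lies on the way, which is another measure. At that point the atoms to look at are C9 and C7 on one side, C1 and O11 on the other: 36% into the stretch of the path in which the bonds change, the electronic energy at B3LYP-D3(BJ)/def2-SVP in the gas phase stands at 14.6 kcal/mol above the minimum at the reactant end of the path; C9-C7 is 1.82 Å long (bond order 0.58), C1-O11 is 1.88 Å long (0.47).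

At 36% of that stretch the path is not yet at its end: the energy there lies 69.4 kcal/mol above the minimum at the product end of the path. The calculation has a reaction energy of -54.8 kcal/mol in electronic energy between the minima at the two ends of the path at B3LYP-D3(BJ)/def2-SVP in the gas phase.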